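What actually happens to the atoms when this nitrile sulfide meets this boron-carrying alkyne?

Good question, and we can take it slowly, starting from the drawing: `c1ccc([C:6]#[N+:2][S-:3])cc1.COB(OC)[C:4]#[CH:5]>>COB(OC)[c:4]1[c:6](-c2ccccc2)[n:2][s:3][cH:5]1`. Read the left-hand molecule atom by atom. C6 carries the phenyl ring and is joined by a triple bond to N2. N2 wears the formal plus charge, and it is bonded to S3, which wears the formal minus charge. The three atoms C6, N2 and S3 form a chain, with the sulfur at one tip and the phenyl-bearing carbon at the other.

Now the alkyne. C4 carries the boron atom, and the boron atom carries two methoxy groups. C5, at the other end of the triple bond, carries one hydrogen.

As drawn, from left to right, this step is a 1,3-dipolar cycloaddition of a nitrile sulfide to an alkyne.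

Compare the two sides of the arrow and you can name the changes. Two bonds form: C6-C4 joins the phenyl-bearing carbon to the boron-bearing carbon, and S3-C5 joins the sulfur to the carbon with the hydrogen. Drawn on the right, C6-N2 and C4-C5 are both ring bonds, where on the left each was triple. The molecule on the right holds a five-membered ring of three carbons, one nitrogen and one sulfur, and the phenyl ring and the boron group sit on neighbouring ring carbons.

With the structures read, we can put energies and distances on them. Here the level is B3LYP-D3(BJ)/def2-SVP in the gas phase, energies are told in electronic energy and a barrier is measured from the complex of the two partners, save where something else is named. Bond orders are Wiberg bond orders in the IAO basis. Along the path the bonds change in one stage.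

Let us walk along the path from the reactant end. Look at the pairs C6-C4 and S3-C5. At 25% of the stretch of the path in which the bonds change, the electronic energy at B3LYP-D3(BJ)/def2-SVP in the gas phase is 12.3 kcal/mol above the complex of the two partners, with C6-C4 at 2.44 Å (bond order 0.16), S3-C5 at 2.59 Å (0.25).

Where does the transition state lie? The transition state comes at 30% of the stretch of the path in which the bonds change. How far have the bond changes come at that point? Judged by how far the bond changes have come at the transition state, 21% on average (under 40% early, over 60% late), the transition state is early; the per cent of the stretch says where it lies on the way, which is another measure. And how high is it? The calculation arrives at a barrier that comes to 12.6 kcal/mol above the complex of the two partners, in electronic energy at B3LYP-D3(BJ)/def2-SVP in the gas phase. Next to it stands a barrier that comes to 14.0 kcal/mol above the complex of the two partners, in electronic energy at ωB97M-V/def2-TZVP//B3LYP-D3(BJ)/def2-SVP in the gas phase.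

Stay with the same atoms and go on along the stretch. C6 and C4, S3 and C5 are the pairs to read again. At 100% of the stretch of the path in which the bonds change, the electronic energy at B3LYP-D3(BJ)/def2-SVP in the gas phase is 52.5 kcal/mol below the complex of the two partners, with C6-C4 at 1.48 Å (bond order 1.16), S3-C5 at 1.83 Å (1.14). The point at 100% of that stretch is not the path's end: its energy stands 13.1 kcal/mol above the minimum at the product end of the path. The step comes with a -65.6 kcal/mol reaction energy between the minima at the two ends of the path, in electronic energy at B3LYP-D3(BJ)/def2-SVP in the gas phase. For steps of this kind the more reliable ωB97M-V/def2-TZVP puts the reaction energy about 8 kcal/mol lower than B3LYP-D3(BJ)/def2-SVP does, which would make it about -74 kcal/mol for this step.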